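The imine `[H]/[N:2]=[CH:9]/C=C` has a hydrogen on N2, and N2 is double-bonded to C9; C9 bears one hydrogen and a vinyl group. Its partner `C=[N:8][C:5](=C)C` has N8 between two carbons: a methylene end is double-bonded to N8, and C5 stands on the other side through a single bond. C5 bears a methyl group and, through a double bond, a methylene end of its own. Neither molecule carries a formal charge. The step as drawn is `[H]/[N:2]=[CH:9]/C=C.C=[N:8][C:5](=C)C>>C=C[CH:9]([N:8]=C)[NH:2][C:5](=C)C`. By its class are meant the steps of two public data sets, computed anew, that share its pattern of bonds formed, broken and changed in order between the same elements.

The reacting atoms of the imine are the two ends of its carbon-nitrogen double bond; those of its partner are the two ends of a carbon-nitrogen single bond. Two bonds form and one breaks. The C5-N8 bond breaks, and N8 parts from C5 with its methylene end. The new N8-C9 bond forms at the carbon of the imine. C5, with its methyl group and its methylene end, attaches to the imine nitrogen, where the new C5-N2 bond forms. The C9-N2 bond drops to a single bond. At the saddle point N2, C9, N8 and C5 form a ring of four atoms. No hydrogen changes its atom, and the vinyl group and both methylene ends are drawn with their double bonds on both sides of the arrow. New in the product is a C9 that carries two nitrogens, N2 and N8, beside its vinyl group and its hydrogen, and an N2 that carries C5 beside C9 and its hydrogen.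

The geometries come from B3LYP-D3(BJ)/def2-SVP; the barriers, electronic energies in the gas phase, count from the separated molecules. -6.5 kcal/mol: by so much this step's barrier moves from B3LYP/def2-SVP, 61.2 kcal/mol, to B3LYP-D3(BJ)/def2-SVP, 54.7 kcal/mol. In its class, 106 steps computed alike, the same change comes to -6.7 kcal/mol in the median and to between -8.1 kcal/mol and -5.1 kcal/mol in eight of ten: this step lies inside that span. A next step of this class computed alike: its barrier at B3LYP/def2-SVP plus the class's median, give or take 1.6 kcal/mol, is what to expect at B3LYP-D3(BJ)/def2-SVP: it held in eight of ten or more of these steps. For this step too the sum came within the allowance: 54.5 kcal/mol, 0.2 kcal/mol from its barrier at B3LYP-D3(BJ)/def2-SVP; taken as it is, the barrier at B3LYP/def2-SVP misses that at B3LYP-D3(BJ)/def2-SVP by 6.5 kcal/mol; this step is itself among the 106 steps counted.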